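One bond has to be made in `C[C:7]#[N+:3][C-:1](C1CCCC1)[C:9](C)=[O:8]>>C[c:7]1[n:3][c:1](C2CCCC2)[c:9](C)[o:8]1`: C7-O8, which closes the ring, and no bond is drawn as breaking. The step drawn here, read from left to right, is a ring closure of a C-acyl nitrile ylide to an oxazole. The drawing also rewrites the bonds around the new one. C9-O8, double in the reactant, drops to a single bond in the product, and C1-C9 gains double-bond character. C7-N3 is drawn triple on the left and stands as a ring bond on the right. The formal charges, positive on N3 and negative on C1, are gone from the product, whose oxazole is a five-membered ring. As for the groups, a methyl group sits on C7, another sits on C9, and a cyclopentyl group sits on C1, which is bonded to both N3 and C9.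

What stays open can be put as questions. How close do C7 and O8 stand when the saddle point is reached? How far have the neighbouring bonds moved by then? Does charge shift on the two atoms that meet? How high is the climb, and where does the step end?

The optimised saddle point has C7-O8 measuring 2.46 Å at the transition state, set against C7-O8 measuring 1.36 Å at the product end of the path. This is an early transition state. From here on, the charges are IAO charges and the bond orders are of Wiberg's kind, in the IAO basis, at B3LYP-D3(BJ)/def2-SVP. The new bond appears with C7-O8 with a bond order of 0.18 at the transition state, and C7-O8 has made 11% of its change in bond order. Around it the structure carries C9-O8 with a bond order of 1.65, C1-C9 with a bond order of 1.17 and C7-N3 with a bond order of 2.13. At the carbon end of the new bond, the calculation places 0.05 e on C7 at the reactant end of the path and 0.13 e on C7 at the transition state. At the oxygen end, it places -0.46 e on O8 at the reactant end of the path and -0.47 e on O8 at the transition state.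

That leaves the energies. Unless something else is named, an energy here is an electronic energy at M06-2X/def2-TZVP on geometries from B3LYP-D3(BJ)/def2-SVP in the gas phase, and a barrier is counted from the reactant at its lowest located minimum. The calculation gives a barrier in electronic energy above the reactant at its lowest located minimum at M06-2X/def2-TZVP//B3LYP-D3(BJ)/def2-SVP in the gas phase that comes to 5.1 kcal/mol. The step ends with a reaction energy of -48.8 kcal/mol in electronic energy between the separate, relaxed molecules of the two sides at M06-2X/def2-TZVP//B3LYP-D3(BJ)/def2-SVP in the gas phase.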